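`C/[N:7]=[N+:8](\C)[N-:5]C.C[C:1]#[C:3]C(F)(F)F`

The bonds to make are N7-C1 and N5-C3, and you read them off this reaction: `C/[N:7]=[N+:8](\C)[N-:5]C.C[C:1]#[C:3]C(F)(F)F>>C[N:7]1[N:8](C)[N:5](C)[C:3](C(F)(F)F)=[C:1]1C`. The step drawn here, read from left to right, is a 1,3-dipolar cycloaddition of an azimine to an alkyne. What has to break? As drawn, no bond breaks outright: N7-N8 drops to a single bond, and C1-C3 drops to a double bond. Now take the azimine, a chain of three nitrogens in the sequence N7, N8, N5. What sits on those nitrogens? Each of the three carries one methyl group. N8, the middle atom, bears the formal positive charge, and N5 bears the formal negative charge. And the alkyne? Its two carbons carry different groups. Which end of the alkyne meets which end of the azimine? C1, with its methyl group, bonds to N7; C3, with its trifluoromethyl group, bonds to N5. What do you get? You get a neutral five-membered ring of three nitrogens and two carbons, with no formal charge left on any nitrogen. Each barrier stands above the separated molecules; the level is B3LYP-D3(BJ)/def2-SVP throughout, and the kind of energy is electronic; a solvent model enters by single points alone, on the geometries optimised in the gas phase. This step's barrier stands at 17.1 kcal/mol in the gas phase and at 16.8 kcal/mol in a conductor-like polarizable continuum model of toluene: the change of medium shifts the barrier by -0.3 kcal/mol. Across the 406 steps counted in this class, the barrier shifts by a median of +2.0 kcal/mol, in eight of ten steps by +0.8 kcal/mol to +3.3 kcal/mol; this step belongs to those counted and lies below that span. As for a further step of this class, the estimate of the barrier in the conductor-like model of toluene is the value in the gas phase plus 2.0 kcal/mol; that estimate has a margin of 1.3 kcal/mol (so far does the span reach from its median); the margin takes up the spread of the shift: how near a continuum model comes to a real solvent is another matter; with 1.3 kcal/mol of margin on 2.0 kcal/mol, eight cases of ten share the sign of the shift, while its size runs from +0.8 kcal/mol to +3.3 kcal/mol. Taking this step as the case, 17.1 kcal/mol plus 2.0 kcal/mol is 19.1 kcal/mol, beside 16.8 kcal/mol computed in the conductor-like model of toluene; the gap, 2.3 kcal/mol, lies outside the margin; without the 2.0 kcal/mol of the rule the gap is 0.3 kcal/mol, the smaller of the two: here the 2.0 kcal/mol takes the estimate further off.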